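`C1C[CH:5]1[CH2:1][CH2:2][CH:8]=[O:7]`

Three bonds carry the change in this step. O7-H5 forms, C5-H5 breaks and C2-C1 breaks. The starting material is `O=CCCC1CC1`, drawn with its labels as `C1C[CH:5]1[CH2:1][CH2:2][CH:8]=[O:7]`: an aldehyde whose chain runs from the carbonyl carbon C8 through the methylene C2 and the methylene C1 to C5, the cyclopropane carbon that bears H5. The products are `[CH2:1]=[C:5]1CC1` and `[CH2:2]=[CH:8][OH:7]`. In the drawn structures C1-C5 rises to a double bond, C8-C2 rises to a double bond, and O7-C8 drops to a single bond. The three-membered ring stays closed throughout, so the molecule splits into an alkene with its double bond outside that ring and an enol.

Counting the atoms that take part, O7, C8, C2, C1, C5 and H5, gives six, and at the saddle point these reacting atoms form a ring of six atoms. The oxygen takes the hydrogen from C5 while the chain parts between C2 and C1.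

The saddle point and the minima on both sides of it were optimised at B3LYP-D3(BJ)/def2-SVP. Every other level named below is a single point on those geometries. How high is the barrier at the level of the geometries? What do the other levels give for the same saddle point? How many kilocalories separate them?

A word on conventions comes before any energy: what follows is electronic energy at B3LYP-D3(BJ)/def2-SVP in the gas phase wherever nothing else is named, with each barrier counted from the minimum at the reactant end of the path.

For the climb from the aldehyde, the calculation gives a barrier of 63.8 kcal/mol in electronic energy above the minimum at the reactant end of the path at B3LYP-D3(BJ)/def2-SVP in the gas phase. With the dispersion term taken away, it gives a barrier of 64.7 kcal/mol in electronic energy above the minimum at the reactant end of the path at B3LYP/def2-SVP//B3LYP-D3(BJ)/def2-SVP in the gas phase. Going on to the next level, the calculation gives a barrier of 68.2 kcal/mol in electronic energy above the minimum at the reactant end of the path at M06-2X/def2-TZVP//B3LYP-D3(BJ)/def2-SVP in the gas phase. The fourth level yields a barrier of 70.5 kcal/mol in electronic energy above the minimum at the reactant end of the path at ωB97M-V/def2-TZVP//B3LYP-D3(BJ)/def2-SVP in the gas phase.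

The reaction energies come next, in the same order of levels. From the aldehyde to the two fragments the calculation gives a reaction energy in electronic energy between the minima at the two ends of the path at B3LYP-D3(BJ)/def2-SVP in the gas phase that comes to 36.9 kcal/mol. The variant that lacks the dispersion term gives a reaction energy in electronic energy between the minima at the two ends of the path at B3LYP/def2-SVP//B3LYP-D3(BJ)/def2-SVP in the gas phase that comes to 36.3 kcal/mol. The third level gives a reaction energy in electronic energy between the minima at the two ends of the path at M06-2X/def2-TZVP//B3LYP-D3(BJ)/def2-SVP in the gas phase that comes to 36.1 kcal/mol. The fourth gives a reaction energy in electronic energy between the minima at the two ends of the path at ωB97M-V/def2-TZVP//B3LYP-D3(BJ)/def2-SVP in the gas phase that comes to 38.0 kcal/mol.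

Now the shifts of the barrier against the level of the geometries. As the calculation has it, at B3LYP-D3(BJ)/def2-SVP, in electronic energy, the D3(BJ) dispersion term moves the barrier, counted from the minimum at the reactant end of the path, by 0.9 kcal/mol, which counts as about the same. According to the calculation, in electronic energy in the gas phase, the change from B3LYP-D3(BJ)/def2-SVP to M06-2X/def2-TZVP//B3LYP-D3(BJ)/def2-SVP raises the barrier, counted from the minimum at the reactant end of the path, by 4.3 kcal/mol. Again according to the calculation, in electronic energy in the gas phase, the change from B3LYP-D3(BJ)/def2-SVP to ωB97M-V/def2-TZVP//B3LYP-D3(BJ)/def2-SVP raises the barrier, counted from the minimum at the reactant end of the path, by 6.7 kcal/mol.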